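Study notes, one step, starting from the drawing: `COC[CH2:8][C:3](=O)[N-:7][Cl:6]>>COC[CH2:8][N:7]=[C:3]=O.[Cl-:6]`. On the left, C3 is a carbonyl carbon with two neighbours besides its oxygen: N7 and C8. N7 bears the formal negative charge and also carries Cl6. C8 is a methylene carbon, and its other neighbour is a second methylene carrying the methoxy group. On the right, N7 stands between C8 and C3, and Cl6 is a free anion.

The step drawn here, read from left to right, is a Hofmann rearrangement of an N-haloamide anion to an isocyanate and a halide ion.

Reading the two sides against each other: C8-N7 forms, C8-C3 breaks and N7-Cl6 breaks. C3-N7 rises to a double bond. Does Cl6 leave first, does C8 shift first, or do these changes share one event? Is there any intermediate between the two ends?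

The path has a single stage. So what does the one saddle point look like? The optimised structure has 2.07 Å for C8-N7 and 1.72 Å for C8-C3 and 2.49 Å for N7-Cl6 at the transition state. For reference, the reactant end of the path has C8-C3 measuring 1.54 Å at the reactant end of the path and N7-Cl6 measuring 1.82 Å.

Next, how far has each bond come? The charges are IAO charges and the bond orders are of Wiberg's kind, in the IAO basis, at B3LYP-D3(BJ)/ma-def2-SVP (with p functions on hydrogen). N7-Cl6 has covered 70% of the way to its product bond order at the transition state. C8-N7 has covered 28% of the way to its product bond order, and C8-C3 has covered 39% of the way to its product bond order. As for the sequence, along the path N7-Cl6 changes before C8-N7, and along the path C8-C3 lags behind N7-Cl6.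

Where does the electron pair of the breaking bond go? Look at the leaving atom: there is a charge of -0.15 e on Cl6 at the reactant end of the path, beside a charge of -0.76 e on Cl6 at the transition state. For the atom it leaves, there is a charge of -0.54 e on N7 at the reactant end of the path, beside a charge of -0.33 e on N7 at the transition state.

Where does this structure lie between the two ends? On average the three forming and breaking bonds stand at 46% of their change in bond order, and this is a central transition state.

Now the energies: how high is the climb, and where does the step end? What follows is enthalpy at ωB97M-V/def2-TZVP on geometries from B3LYP-D3(BJ)/ma-def2-SVP (with p functions on hydrogen) in a conductor-like polarizable continuum model of water wherever nothing else is named, with each barrier counted from the reactant at its lowest located minimum; the geometries were optimised in that medium too. The calculation gives a barrier above the reactant at its lowest located minimum, in enthalpy at ωB97M-V/def2-TZVP//B3LYP-D3(BJ)/ma-def2-SVP (with p functions on hydrogen) in a conductor-like polarizable continuum model of water that comes to 22.0 kcal/mol. For the whole step, the end point comes with a reaction energy between the separate, relaxed molecules of the two sides, in enthalpy at ωB97M-V/def2-TZVP//B3LYP-D3(BJ)/ma-def2-SVP (with p functions on hydrogen) in a conductor-like polarizable continuum model of water that comes to -34.7 kcal/mol.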